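`CS(=O)(=O)[N:7]=[N+:4]=[N-:5].O=C(C(F)(F)F)[CH:3]=[CH2:1]`

Five atoms make up the ring in which the bonds change: the three nitrogens N7, N4 and N5 of the azide, and the two alkene carbons C3 and C1. The reaction as drawn is `CS(=O)(=O)[N:7]=[N+:4]=[N-:5].O=C(C(F)(F)F)[CH:3]=[CH2:1]>>CS(=O)(=O)[N:7]1[N:4]=[N:5][CH2:1][C@@H:3]1C(=O)C(F)(F)F`.

As drawn, from left to right, this step is a 1,3-dipolar cycloaddition of an azide to an alkene.

The azide is a chain of three nitrogens. N7 bears the methylsulfonyl group, N4 stands in the middle with a formal positive charge, and N5 is the end of the chain with a formal negative charge. The other molecule has a carbon-carbon double bond between C3 and C1. C3 bears the carbonyl group, whose other side holds a trifluoromethyl group, and C1 is a methylene end. Two bonds form: N7-C3 and N5-C1. As drawn, C3-C1 drops to a single bond, and N7-N4 drops to a single bond. The drawn product holds a ring of five atoms, and its formal charges are gone.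

The transition state is s-trans: the non-reacting carbonyl group on C3 has its oxygen on the side of its bond to C3 away from the double bond C3-C1. Along the path the bonds change in one stage.

Throughout this account, energies are given in electronic energy at B3LYP-D3(BJ)/def2-SVP in the gas phase and a barrier is counted from the complex of the two partners, unless something else is named. Likewise, the charges are IAO charges and the bond orders are of Wiberg's kind, in the IAO basis.

The two new bonds are the ones to watch along the path. How far apart do N7 and C3, and N5 and C1, stand near the start of the stretch in which the bonds change? 1% of the way along the stretch of the path in which the bonds change, the electronic energy at B3LYP-D3(BJ)/def2-SVP in the gas phase lies 8.2 kcal/mol above the complex of the two partners; N7-C3 measures 2.57 Å (bond order 0.04), N5-C1 measures 2.52 Å (0.07).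

Where on the path does the transition state lie? 49% of the stretch of the path in which the bonds change lies before the transition state.

How far have the bond changes come there? Judged by how far the bond changes have come at the transition state, 41% on average (under 40% early, over 60% late), the transition state is central; the per cent of the stretch says where it lies on the way, which is another measure.

How high does that transition state stand? The climb comes out as a barrier of 21.5 kcal/mol above the complex of the two partners, in electronic energy at B3LYP-D3(BJ)/def2-SVP in the gas phase. Beside it stands a barrier of 25.6 kcal/mol above the complex of the two partners, in electronic energy at ωB97M-V/def2-TZVP//B3LYP-D3(BJ)/def2-SVP in the gas phase.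

What do N7-C3 and N5-C1 measure at the next point of the path? 50% of the way along the stretch of the path in which the bonds change, the electronic energy at B3LYP-D3(BJ)/def2-SVP in the gas phase lies 21.5 kcal/mol above the complex of the two partners; N7-C3 measures 2.14 Å (bond order 0.34), N5-C1 measures 1.95 Å (0.50).

The point at 50% of that stretch is not the path's end: its energy stands 36.0 kcal/mol above the minimum at the product end of the path. The step as drawn comes out with a reaction energy of -14.5 kcal/mol between the minima at the two ends of the path, in electronic energy at B3LYP-D3(BJ)/def2-SVP in the gas phase.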